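`CS(=O)(=O)[C:1]([CH:8]=[CH2:4])=[CH2:5].O=[N+]([O-])[CH:2]=[CH2:7]`

Six carbon atoms, C1, C8, C4, C2, C7 and C5, form the ring of reacting atoms at the saddle point, and every bond that changes in this step lies between two of them. The diene `CS(=O)(=O)[C:1]([CH:8]=[CH2:4])=[CH2:5]` carries a methylsulfonyl group on C1, with C5 and C4 as its two methylene ends. The alkene `O=[N+]([O-])[CH:2]=[CH2:7]` carries a nitro group on C2, and C7 is its methylene end. Two bonds form: C4-C2 is a new bond, and C5-C7 is a new bond. C4-C8 drops to a single bond, C1-C5 drops to a single bond, and C2-C7 drops to a single bond. C8-C1 rises to a double bond. The product `CS(=O)(=O)[C:1]1=[CH:8][CH2:4][C@H:2]([N+](=O)[O-])[CH2:7][CH2:5]1` is a cyclohexene in which the nitro-bearing C2 is bonded to C4. The arrangement at the saddle point is exo.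

The saddle point and the minima on both sides were optimised at B3LYP-D3(BJ)/def2-SVP in the gas phase; each of the other levels is a single point on these structures. How high is the barrier of this step, and by how much does the number differ once another level is applied? On the convention of the energies, what follows is electronic energy at B3LYP-D3(BJ)/def2-SVP in the gas phase wherever nothing else is named, with each barrier counted from the separated molecules.

The shifts come before the barriers, with the levels taken by their names. With the other basis set, going from B3LYP-D3(BJ)/def2-SVP to B3LYP-D3(BJ)/6-31G(d)//B3LYP-D3(BJ)/def2-SVP, in electronic energy in the gas phase, moves the barrier, counted from the separated molecules, by 0.3 kcal/mol, which counts as about the same. A second family of levels uses two basis sets. For one of them, going from B3LYP-D3(BJ)/def2-SVP to M06-2X/6-31G(d)//B3LYP-D3(BJ)/def2-SVP, in electronic energy in the gas phase, raises the barrier, counted from the separated molecules, by 2.4 kcal/mol. For the other, going from B3LYP-D3(BJ)/def2-SVP to M06-2X/6-311+G(d,p)//B3LYP-D3(BJ)/def2-SVP, in electronic energy in the gas phase, raises the barrier, counted from the separated molecules, by 4.2 kcal/mol. For the remaining level, going from B3LYP-D3(BJ)/def2-SVP to PBE0-D3(BJ)/def2-SVP//B3LYP-D3(BJ)/def2-SVP, in electronic energy in the gas phase, lowers the barrier, counted from the separated molecules, by 1.8 kcal/mol.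

Now the barriers themselves, in the same order. The geometry's own level yields a barrier in electronic energy above the separated molecules at B3LYP-D3(BJ)/def2-SVP in the gas phase that comes to 5.9 kcal/mol. The single point with the other basis set has a barrier in electronic energy above the separated molecules at B3LYP-D3(BJ)/6-31G(d)//B3LYP-D3(BJ)/def2-SVP in the gas phase that comes to 5.6 kcal/mol. Next comes a barrier in electronic energy above the separated molecules at M06-2X/6-31G(d)//B3LYP-D3(BJ)/def2-SVP in the gas phase that comes to 8.4 kcal/mol. It is followed by a barrier in electronic energy above the separated molecules at M06-2X/6-311+G(d,p)//B3LYP-D3(BJ)/def2-SVP in the gas phase that comes to 10.1 kcal/mol. The series of barriers closes with a barrier in electronic energy above the separated molecules at PBE0-D3(BJ)/def2-SVP//B3LYP-D3(BJ)/def2-SVP in the gas phase that comes to 4.1 kcal/mol.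

What do the same levels give for the energy of reaction? The optimisation level yields a -54.1 kcal/mol reaction energy in electronic energy between the separate, relaxed molecules of the two sides at B3LYP-D3(BJ)/def2-SVP in the gas phase. The next single point has a -53.7 kcal/mol reaction energy in electronic energy between the separate, relaxed molecules of the two sides at B3LYP-D3(BJ)/6-31G(d)//B3LYP-D3(BJ)/def2-SVP in the gas phase. Then comes a -59.1 kcal/mol reaction energy in electronic energy between the separate, relaxed molecules of the two sides at M06-2X/6-31G(d)//B3LYP-D3(BJ)/def2-SVP in the gas phase. The calculation then finds a -55.0 kcal/mol reaction energy in electronic energy between the separate, relaxed molecules of the two sides at M06-2X/6-311+G(d,p)//B3LYP-D3(BJ)/def2-SVP in the gas phase. The remaining entry is a -64.7 kcal/mol reaction energy in electronic energy between the separate, relaxed molecules of the two sides at PBE0-D3(BJ)/def2-SVP//B3LYP-D3(BJ)/def2-SVP in the gas phase.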